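`C/[CH:4]=[CH:5]/[CH-:6][N+:8](C1OCCO1)=[CH2:1]>>C[C@H:4]1[CH2:1][N:8](C2OCCO2)[CH:6]=[CH:5]1`

`C/[CH:4]=[CH:5]/[CH-:6][N+:8](c1ccc(C#N)cc1)=[CH2:1]>>C[C@H:4]1[CH2:1][N:8](c2ccc(C#N)cc2)[CH:6]=[CH:5]1`

The two reactions drawn here belong to one class: read from left to right, each is a 1,5-electrocyclisation of a C-vinyl azomethine ylide.

The two structures differ at one position, the group on N8: the 1,3-dioxolan-2-yl member carries a saturated five-membered ring with two oxygen atoms, bonded through the carbon between them, and the 4-cyanophenyl member carries a benzene ring bonded through the carbon opposite its cyano group. Everything else is common to both reactants. N8 bears a formal positive charge and is double-bonded to the methylene carbon C1; it is singly bonded to C6, which bears a formal negative charge; C6 is joined to C5, and C5 is double-bonded to C4, which carries a methyl group. In both reactions C1-C4 forms, and no bond breaks. C5-C4 drops to a single bond, C6-C5 rises to a double bond, and N8-C1 drops to a single bond. The varied group stands directly on N8, an atom that forms no new bond; N8 is next to C1, one end of the new bond. Each product is a neutral dihydropyrrole: a five-membered ring of N8, C1, C4, C5 and C6, with the double bond between C5 and C6, the methyl group on C4 and the varied group still on N8.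

Which barrier is the lower is said only for gaps over 1.0 kcal/mol; every barrier below is an electronic energy at B3LYP-D3(BJ)/def2-SVP; both media use one set of geometries, optimised in the gas phase; for either member a barrier is the height above the reactant at its lowest located minimum. The 1,3-dioxolan-2-yl member comes to a barrier of 10.2 kcal/mol in the gas phase, the 4-cyanophenyl member to one of 8.4 kcal/mol; the gap is 1.8 kcal/mol, and the lower barrier is the 4-cyanophenyl member's. The barriers in a conductor-like polarizable continuum model of acetonitrile are 10.4 kcal/mol for the 1,3-dioxolan-2-yl member and 8.1 kcal/mol for the 4-cyanophenyl member: the two lie 2.3 kcal/mol apart, and the 4-cyanophenyl member has the lower barrier. The 1,3-dioxolan-2-yl member's barrier moves by +0.2 kcal/mol from the gas phase to the conductor-like model of acetonitrile, the 4-cyanophenyl member's by -0.3 kcal/mol; the 4-cyanophenyl member's barrier less the 1,3-dioxolan-2-yl member's makes a gap of -1.8 kcal/mol before the change and of -2.3 kcal/mol after, a move of 0.5 kcal/mol. Taking the counted pairs of the class together, 169 pairs of 127 reactions, the same change of medium moves a barrier by 0.3 kcal/mol in the median and a pair's gap by 0.3 kcal/mol, sizes without sign; eight of ten gaps move by 0.8 kcal/mol or less; where the gap is called in the gas phase, in 86 pairs, the order holds in the conductor-like model of acetonitrile in 67, turns in none and is too close to call in 19; this pair is one of those counted. Turning to a further pair of the class, the gap in the conductor-like model of acetonitrile is usually found within 0.8 kcal/mol of the gap in the gas phase; a barrier's own median move, 0.3 kcal/mol, does not exceed a gap's 0.3 kcal/mol; these numbers are on the change of medium alone, not on how true the continuum model is. For this pair the gap's move is 0.5 kcal/mol: within the 0.8 kcal/mol that covers eight cases of ten; the order of the two holds, with the 4-cyanophenyl member the lower in the gas phase as in the conductor-like model of acetonitrile.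

How often such an estimate holds was counted on some computed cases of the class; for further cases it may hold less often.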